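How high is the barrier of this rearrangement, and which number do I quote for it?

Start with the drawing of `[CH2:9]=[CH:3][C@H:7]([O:4][C:6](=[CH2:5])OC)c1ccccc1F`. C6 carries a methoxy group, the oxygen O4 and the terminal methylene C5. O4 links C6 to C7, and C7 carries a fluorophenyl ring and a vinyl group made of C3 and C9. The atoms C5, C6, O4, C7, C3 and C9 make up the ring of the transition state, and that ring is a boat. C5-C9 forms and O4-C7 breaks. C6-O4 rises to a double bond and C7-C3 rises to a double bond, while C5-C6 and C3-C9 each drop to a single bond. The product is the ester `COC(=O)CC/C=C/c1ccccc1F`.

The forecaster reasoned that a weak carbon-oxygen single bond and a carbon-carbon double bond would be traded for a strong carbon-oxygen double bond and a new carbon-carbon single bond. It expected further gain from conjugation of the new alkene with the fluorophenyl ring, and it concluded that the step would run downhill. The forecaster expected the methoxy group and the aryl group to ease the barrier. It expected the boat to pay for eclipsing along the forming and breaking bonds, and it judged the ortho fluorine too remote to add much.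

Before any figure, we need a convention: unless something else is named, an energy here is an electronic energy at ωB97M-V/def2-TZVP on geometries from B3LYP-D3(BJ)/def2-SVP in the gas phase, and a barrier is counted from the reactant at its lowest located minimum. In the calculation the boat saddle point stands at a barrier of 25.1 kcal/mol in electronic energy above the reactant at its lowest located minimum at ωB97M-V/def2-TZVP//B3LYP-D3(BJ)/def2-SVP in the gas phase. The blind forecast of 27.0 kcal/mol for the barrier in electronic energy above the reactant at its lowest located minimum at ωB97M-V/def2-TZVP//B3LYP-D3(BJ)/def2-SVP in the gas phase was 1.9 kcal/mol too high, which counts as a hit. For the whole change from reactant to product, the computed figure is a reaction energy of -37.8 kcal/mol in electronic energy between the separate, relaxed molecules of the two sides at ωB97M-V/def2-TZVP//B3LYP-D3(BJ)/def2-SVP in the gas phase. The blind forecast of -25.0 kcal/mol for the reaction energy in electronic energy between the separate, relaxed molecules of the two sides at ωB97M-V/def2-TZVP//B3LYP-D3(BJ)/def2-SVP in the gas phase was 12.8 kcal/mol too high.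

Now to your second question, going through the kinds of energy from the bare electronic one. Zero-point energy is the vibrational energy that a molecule keeps even in its lowest vibrational state. With it included, the step has a barrier of 23.7 kcal/mol in electronic energy with zero-point energy above the reactant at its lowest located minimum at ωB97M-V/def2-TZVP//B3LYP-D3(BJ)/def2-SVP in the gas phase. Next on the ladder stands a barrier of 23.6 kcal/mol in enthalpy above the reactant at its lowest located minimum at ωB97M-V/def2-TZVP//B3LYP-D3(BJ)/def2-SVP in the gas phase. Then comes a barrier of 24.3 kcal/mol in free energy (harmonic, 1 atm) above the reactant at its lowest located minimum at ωB97M-V/def2-TZVP//B3LYP-D3(BJ)/def2-SVP in the gas phase. The standard state enters with a barrier of 24.3 kcal/mol in free energy (harmonic, 1 M) above the reactant at its lowest located minimum at ωB97M-V/def2-TZVP//B3LYP-D3(BJ)/def2-SVP in the gas phase. The treatment of low modes brings in a barrier of 23.9 kcal/mol in free energy (low modes after Grimme, 1 atm) above the reactant at its lowest located minimum at ωB97M-V/def2-TZVP//B3LYP-D3(BJ)/def2-SVP in the gas phase, and its partner for the other standard state is a barrier of 23.9 kcal/mol in free energy (low modes after Grimme, 1 M) above the reactant at its lowest located minimum at ωB97M-V/def2-TZVP//B3LYP-D3(BJ)/def2-SVP in the gas phase.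

Where does the count begin? The path offers a starting point of its own. From there the calculation arrives at a barrier of 18.8 kcal/mol in electronic energy above the minimum at the reactant end of the path at ωB97M-V/def2-TZVP//B3LYP-D3(BJ)/def2-SVP in the gas phase.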